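Picture what the forecaster had on the desk. It had the drawn structures, the list of bonds that change, the method and the medium. It had no energy, no length and no bond order from the calculation. You are in the same position for the next few minutes, so look at the drawings with me.

Here is the whole step: `CC[C:6]#[N+:3][O-:9].COC(=O)[C:2](Br)=[CH2:4]>>CC[C:6]1=[N:3][O:9][C@@:2](Br)(C(=O)OC)[CH2:4]1`. To fix the names, partner A is `CC[C:6]#[N+:3][O-:9]`, which bears N3, C6 and O9, and partner B is `[CH2:4]=[C:2](Br)C(=O)OC`, which bears C2 and C4. In partner A a chain of three atoms runs from C6 through N3 to O9, with a formal positive charge on N3 and a formal negative charge on O9, and an ethyl group sits on C6. In partner B the carbon C2 carries a bromine and a methyl ester group, while C4 is a plain methylene end. What has to happen? C6-C4 forms and O9-C2 forms, so a ring closes. The product is a ring of five atoms as drawn, and C2 in it has four different neighbours.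

Now the reasoning from the structures alone. The forecaster reasoned that the ester group pulls electron density out of the alkene. It thought that C4 should therefore be the place most open to the carbon end of the three-atom chain. The carbon-carbon contact was expected to be the tighter of the two at the saddle point. The forecaster argued that the bromine and the ester group on C2 would get in the way of the incoming oxygen, and it reasoned that they would also steady some positive character on C2; this second point is mistaken for the ester, an electron acceptor that destabilises positive charge there. The carbon-oxygen contact should then be the longer one, in the forecaster's view. For the energy, the forecaster judged that partner A is small and open and that the ethyl group would add almost nothing in the way. It concluded that the climb should be an easy one for a step of this kind. With such a climb, the forecaster pictured a saddle point that would come early, with both new bonds still long.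

That is all one can do without a computer. Let us go through the answers one at a time, starting with geometry. How close are the two carbons at the saddle point? The optimised structure has C6-C4 at 2.11 Å at the transition state, against C6-C4 at 1.50 Å at the product end of the path. On this carbon-carbon distance, the blind forecast of 2.18 Å for C6-C4 at the transition state was 0.07 Å too long, which counts as a hit. And the oxygen end? There you find O9-C2 at 2.45 Å, and the finished ring has O9-C2 at 1.39 Å at the product end of the path. The blind forecast of 2.50 Å for O9-C2 at the transition state was 0.05 Å too long, which counts as a hit.

Lengths tell you where the atoms are; how much bonding is already there is a separate question. A word on definitions: bond orders are Wiberg bond orders in the IAO basis and charges are IAO charges, at B3LYP-D3(BJ)/def2-SVP. Computed in that way, C6-C4 has covered 35% of the way to its product bond order at the transition state, and O9-C2 has covered 16% of the way to its product bond order. For the pair as a whole, the two forming bonds have made 26% of their change in bond order on average. Where along the way does the saddle point stand, then? The blind forecast that the transition state would be early holds: this is an early transition state.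

The energy remains. Before any value, the convention: the level is ωB97M-V/def2-TZVP//B3LYP-D3(BJ)/def2-SVP in the gas phase and the energies are given in electronic energy, unless something else is named; a barrier is counted from the separated molecules. How high is the climb? The calculation finds a barrier in electronic energy above the separated molecules at ωB97M-V/def2-TZVP//B3LYP-D3(BJ)/def2-SVP in the gas phase that comes to 10.7 kcal/mol. As to the height, the blind forecast of 12.5 kcal/mol for the barrier in electronic energy above the separated molecules at ωB97M-V/def2-TZVP//B3LYP-D3(BJ)/def2-SVP in the gas phase was 1.8 kcal/mol too high, which counts as a hit.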